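Take a forecaster who has the structures in front of it, the bonds that change, the level and the medium: that is all it could see. What it could not see is any number of the calculation, no energy, no distance, no bond order. Put yourself in that seat and reason forward from the drawing. The step runs as follows: `Cc1ccc(/[C:9]([CH3:6])=[CH:5]/[CH:7]=[O:3])cc1>>Cc1ccc([C:9](=[CH2:6])/[CH:5]=[CH:7]\[OH:3])cc1`.

The step drawn here, read from left to right, is a [1,5] sigmatropic shift of hydrogen from a methyl group, cis to the carbonyl group, to the oxygen of an enone or enal, giving a dienol.

Read the drawing with me. C9 carries the aryl ring, the methyl carbon C6 and a double bond to C5; C5 is joined to C7, and C7 is the carbonyl carbon bearing O3. What has to change? H6 leaves C6 and binds to O3, so the H6-C6 bond breaks and the H6-O3 bond forms. Along the chain, C6-C9 rises to a double bond and C9-C5 drops to a single bond. Likewise C5-C7 rises to a double bond and C7-O3 drops to a single bond.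

What would you say about the energy? The forecaster reasoned that a conjugated aldehyde should lie below the dienol, even with the extra conjugated carbon-carbon double bond of the product. The step should therefore cost energy, and the barrier should exceed that cost. The forecaster judged that the aryl ring on C9 would carry no charge at the transition state. The forecaster concluded that the barrier should be typical of thermal sigmatropic hydrogen migrations that get no special assistance. And the hydrogen at the saddle point? It should sit roughly midway between C6 and O3, with both bonds extended comparably from their equilibrium values. The saddle should lean somewhat toward the product on account of the cost of the step, yet the cyclic delocalized array should keep it balanced, and the transition state should be called central.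

Now open the calculation. The level is ωB97X-D/def2-SVP//B3LYP-D3(BJ)/def2-SVP in the gas phase, the energies are given in enthalpy and a barrier is counted from the minimum at the reactant end of the path, unless something else is named. The path has a single stage. What does the step cost between its two end points? The calculation assigns it a 10.5 kcal/mol reaction energy at ωB97X-D/def2-SVP//B3LYP-D3(BJ)/def2-SVP in the gas phase, in enthalpy, between the minima at the two ends of the path.

How high is the climb? One set of structures, the saddle point and the minima on both sides as optimised at B3LYP-D3(BJ)/def2-SVP, gives a barrier in enthalpy above the minimum at the reactant end of the path in the gas phase of 23.0 kcal/mol at B3LYP-D3(BJ)/def2-SVP, 24.4 kcal/mol at M06-2X/6-311+G(d,p), 21.2 kcal/mol at PBE0-D3(BJ)/def2-TZVP, 24.6 kcal/mol at ωB97M-V/def2-TZVP and 24.6 kcal/mol at ωB97X-D/def2-SVP. The blind forecast of 34.0 kcal/mol for the barrier in enthalpy above the minimum at the reactant end of the path at ωB97X-D/def2-SVP//B3LYP-D3(BJ)/def2-SVP in the gas phase lies 9.4 kcal/mol over the calculated value.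

Next, follow H6 along the path. On the carbon side you begin with an H6-C6 distance of 1.09 Å at the reactant end of the path. Next comes an H6-C6 distance of 1.40 Å at the transition state. The forecast of 1.40 Å for H6-C6 is exactly the calculated value and counts as a hit.

Now look from the oxygen side, where the path ends with an H6-O3 distance of 0.97 Å at the product end of the path. Stepping back along the path, you meet an H6-O3 distance of 1.24 Å at the transition state. The forecast of 1.25 Å for H6-O3 is 0.01 Å longer than the calculated value and counts as a hit.

What moves at the saddle point? The optimised structure has a single imaginary frequency of 1768i cm-1. H6-O3 makes up 53% of the stretching of the two forming and breaking bonds in the imaginary mode, and H6-C6 makes up 47% of the stretching of the two forming and breaking bonds in the imaginary mode.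

One convention before we go on: by bond order is meant the Wiberg bond order in the IAO basis, by charge the IAO charge, at B3LYP-D3(BJ)/def2-SVP. And the migrating atom itself? You find a charge of 0.17 e on H6 at the reactant end of the path, then a charge of 0.27 e on H6 at the transition state.

Turn to the electrons shared around the array. The two bonds to hydrogen show H6-O3 with a bond order of 0.43 and H6-C6 with a bond order of 0.43. On the carbon frame you find C6-C9 with a bond order of 1.35 and C9-C5 with a bond order of 1.33. Toward the oxygen end stand C5-C7 with a bond order of 1.42 and C7-O3 with a bond order of 1.43.

So how far has the transfer come? H6-O3 has covered 51% of the way to its product bond order, and H6-C6 has covered 55% of the way to its product bond order. The two forming and breaking bonds have made 53% of their change in bond order on average. The pair shows a synchronicity of 0.96 at the transition state. At the transition state, H6-C6 and H6-O3 are about equally far along. The blind forecast that the transition state would be central holds: the saddle point is central.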